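Question: for the step `CN(C)[C@@H:9]1C[CH:2]=[CH:3][CH:4]=[CH:5]1>>CN(C)[C:9]1=[CH:5][CH:4]=[CH:3][CH2:2]C1`, how high is the barrier, how long are the two bonds to the migrating hydrogen at the saddle point, and where on the path does the transition state lie?

On seeing the structures, the forecaster thought of a hydrogen shift across the diene part of a six-membered ring. As drawn, H9 sits in `CN(C)[C@@H:9]1C[CH:2]=[CH:3][CH:4]=[CH:5]1` on C9, the saturated ring carbon that also carries the dimethylamino group. H9-C9 breaks and H9-C2 forms. C9-C5 rises to a double bond, C5-C4 drops to a single bond, C4-C3 rises to a double bond, and C3-C2 drops to a single bond. In `CN(C)[C:9]1=[CH:5][CH:4]=[CH:3][CH2:2]C1` the nitrogen is therefore attached to an alkene carbon at one end of the diene.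

The forecaster reasoned that the nitrogen lone pair would become conjugated with the new diene, so that the step should release energy. It reasoned further that the lone pair could push electron density into the cyclic array of the reacting atoms and should weaken the bond that has to go. Both effects were expected to bring the barrier down relative to the ring without the amino group. Against this, the forecaster argued that the ring would keep C9 and C2 apart and that the hydrogen would have to bend out to bridge them, so that the barrier should stay in a middle range. For the geometry, the forecaster pictured the hydrogen bridging the two ends with both partial bonds stretched. Since it thought the step releases energy, it expected the bond to C9 to be the shorter of the two at the saddle point. With both bonds about midway in their change, the forecaster judged that the transition state would be central.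

Now the calculation, geometry to begin with. The optimised saddle point shows a single imaginary frequency of 1369i cm-1, and in it stands H9-C2 at 1.61 Å at the transition state. The forecast of 1.50 Å for H9-C2 was 0.11 Å too short, which counts as a hit. The other bond to the hydrogen is found as H9-C9 at 1.53 Å. For this length, the forecast of 1.40 Å for H9-C9 was 0.13 Å too short, which counts as a hit.

The energy needs its convention: the level is ωB97M-V/def2-TZVP//B3LYP-D3(BJ)/def2-SVP in the gas phase and the energies are given in electronic energy, unless something else is named; a barrier is counted from the minimum at the reactant end of the path. The climb to the saddle point comes out as a barrier of 38.7 kcal/mol in electronic energy above the minimum at the reactant end of the path at ωB97M-V/def2-TZVP//B3LYP-D3(BJ)/def2-SVP in the gas phase. On this height, the blind forecast of 28.0 kcal/mol for the barrier in electronic energy above the minimum at the reactant end of the path at ωB97M-V/def2-TZVP//B3LYP-D3(BJ)/def2-SVP in the gas phase was 10.7 kcal/mol too low.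

There remains the place of the saddle point on the path. Here bond orders are Wiberg bond orders in the IAO basis and charges are IAO charges, at B3LYP-D3(BJ)/def2-SVP. By this count H9-C9 has made 52% of its change in bond order at the transition state, and H9-C2 has made 41% of its change in bond order. On average the two forming and breaking bonds stand at 47% of their change in bond order. The blind forecast that the transition state would be central holds: this is a central transition state.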